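Notes to self on this step: `[CH:8]#[N+:2][NH-:9].c1ccc(/[CH:5]=[N:6]/c2ccoc2)cc1>>c1ccc([C@@H:5]2[NH:9][N:2]=[CH:8][N:6]2c2ccoc2)cc1`. Reading the drawing: C5 carries a hydrogen and a phenyl ring and is double-bonded to N6, and N6 carries a furan ring. In the other molecule, C8 carries one hydrogen and N9 carries one hydrogen. N2 is bonded to both of them and has the formal positive charge, while N9 has the formal negative charge. Partner A is `[CH:8]#[N+:2][NH-:9]`, which bears N2, C8 and N9, and partner B is `[CH:5](=[N:6]\c1ccoc1)/c1ccccc1`, which bears C5 and N6. As drawn, from left to right, this step is a 1,3-dipolar cycloaddition of a nitrile imine to an imine.

Two bonds form, C8-N6 and N9-C5, and they close a ring of five atoms: C5, N6, C8, N2 and N9. In the drawing, C8-N2 is triple on the left and double on the right, and N6-C5 drops to a single bond. Open questions: do the two new bonds take shape evenly? Where between the two ends does the saddle point lie? Which partner gives electrons, and what does bending each partner cost?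

Geometry comes next. The optimised transition state has 2.03 Å for C8-N6 and 2.40 Å for N9-C5 at the transition state. The same two bonds end at a C8-N6 distance of 1.39 Å at the product end of the path and an N9-C5 distance of 1.48 Å.

To put progress on a scale: by bond order is meant the Wiberg bond order in the IAO basis, by charge the IAO charge, at B3LYP-D3(BJ)/def2-SVP. The new bonds stand at a bond order of 0.36 for C8-N6 at the transition state and a bond order of 0.19 for N9-C5. The bonds present from the start show a bond order of 2.03 for C8-N2, a bond order of 1.57 for N6-C5 and a bond order of 1.43 for N2-N9. Bond by bond, C8-N6 has covered 32% of the way to its product bond order, and N9-C5 has covered 19% of the way to its product bond order. The two forming bonds have made 26% of their change in bond order on average, and the transition state is early.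

Which partner gives electrons? In the calculation, partner B has given up 0.06 e of charge at the transition state. And which frontier orbital gap is the smaller one? The gap from the HOMO of partner A to the LUMO of partner B at B3LYP-D3(BJ)/def2-SVP, 4.8 eV, is smaller than the gap from the HOMO of partner B to the LUMO of partner A at B3LYP-D3(BJ)/def2-SVP, 5.3 eV.

Now the cost of bending, and with it the energies. Unless something else is named, barriers are counted from the complex of the two partners and given in electronic energy, in the gas phase, at ωB97M-V/def2-TZVP//B3LYP-D3(BJ)/def2-SVP. The electronic distortion energy of partner A at B3LYP-D3(BJ)/def2-SVP in the gas phase, 17.2 kcal/mol, is larger than that of partner B, 2.6 kcal/mol. Against that distortion stands the attraction between the partners: the 17.2 kcal/mol of electronic energy to distort partner A, the 2.6 kcal/mol of electronic energy to distort partner B and the electronic interaction energy of -16.6 kcal/mol between them add up to the barrier of 3.2 kcal/mol in electronic energy above the separated molecules at B3LYP-D3(BJ)/def2-SVP in the gas phase.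

How high is the step at the home level? The calculation gives a barrier that comes to 11.3 kcal/mol above the complex of the two partners, in electronic energy at ωB97M-V/def2-TZVP//B3LYP-D3(BJ)/def2-SVP in the gas phase. And where does the step end? The path closes with a -53.7 kcal/mol reaction energy between the minima at the two ends of the path, in electronic energy at ωB97M-V/def2-TZVP//B3LYP-D3(BJ)/def2-SVP in the gas phase.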